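`COC[CH2:2][C:1](C)(C)[Se@@:7](C)=[O:6]`

The reacting atoms of this case lie along a short chain. Se7 carries a methyl group and O6, the latter drawn with a double bond, and it is joined to C1. C1 is a carbon with no hydrogen on it: it bears two methyl groups, Se7 and C2. C2 is a methylene carbon that holds H2 and a second hydrogen, and its remaining substituent is a methoxymethyl group, whose ether oxygen stands two bonds from C2.

The reaction as drawn is `COC[CH2:2][C:1](C)(C)[Se@@:7](C)=[O:6]>>COC[CH:2]=[C:1](C)C.C[Se:7][OH:6]`. The step drawn here, read from left to right, is a selenoxide syn elimination.

Reading the two sides against each other, H2-O6 forms, H2-C2 breaks and C1-Se7 breaks, Se7-O6 drops to a single bond, and C2-C1 rises to a double bond. The alkene `COC[CH:2]=[C:1](C)C` keeps the two methyl groups on C1 and the methoxymethyl group on C2. The other product, `C[Se:7][OH:6]`, keeps the methyl group on Se7 and has the former H2 on O6. H2 changes partners, from C2 to O6, while O6 stays on Se7 on both sides of the drawing. What the drawing leaves open concerns the path between the two sides: how the breaking and forming bonds are spaced along it, where the transition state stands, and how high it lies.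

By bond order is meant the Wiberg bond order in the IAO basis, by charge the IAO charge. What follows is electronic energy at B3LYP-D3(BJ)/def2-SVP in the gas phase, with each barrier counted from the minimum at the reactant end of the path, wherever nothing else is named. Along the path the bonds change in one stage.

The atoms to watch are H2 and O6, with H2-C2 and C1-Se7 beside them. 3% into the stretch of the path in which the bonds change, the electronic energy at B3LYP-D3(BJ)/def2-SVP in the gas phase stands at 3.7 kcal/mol above the minimum at the reactant end of the path; H2-O6 is 1.94 Å long (bond order 0.06), H2-C2 is 1.11 Å long (0.87), C1-Se7 is 2.24 Å long (0.71).

Where along the path does the transition state lie, measured on the stretch over which H2, O6, C1 and Se7 change their bonds? The transition state is reached at 49% of the stretch of the path in which the bonds change. How high does the path stand there? The calculation places the climb at a barrier of 15.7 kcal/mol above the minimum at the reactant end of the path, in electronic energy at B3LYP-D3(BJ)/def2-SVP in the gas phase. Beside that figure stands a barrier of 23.3 kcal/mol above the minimum at the reactant end of the path, in electronic energy at ωB97M-V/def2-TZVP//B3LYP-D3(BJ)/def2-SVP in the gas phase.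

How far have the three forming and breaking bonds come at that saddle point? Early or late is judged here by the bond orders: on average the three forming and breaking bonds have come 47% of their way at the transition state (early under 40%, late over 60%), which makes it central; the place on the way, in per cent of the stretch, is a second measure. Do H2-C2 and H2-O6 change one after the other, or do they move as a pair? Along the path H2-C2 and H2-O6 change together. And how do C1-Se7 and H2-C2 stand to each other at the transition state? C1-Se7 and H2-C2 are about equally far along at the transition state.

Once more, H2-O6, H2-C2 and C1-Se7 are the bonds to look at. 50% into the stretch of the path in which the bonds change, the electronic energy at B3LYP-D3(BJ)/def2-SVP in the gas phase stands at 15.5 kcal/mol above the minimum at the reactant end of the path; H2-O6 is 1.26 Å long (bond order 0.43), H2-C2 is 1.35 Å long (0.45), C1-Se7 is 2.58 Å long (0.36).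

The path goes on beyond the point at 50% of that stretch: the energy there is still 23.0 kcal/mol above the minimum at the product end of the path. The calculation gives a -7.5 kcal/mol reaction energy between the minima at the two ends of the path, in electronic energy at B3LYP-D3(BJ)/def2-SVP in the gas phase.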